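Look at the two partners as drawn, and start with what sits on the reacting atoms. The partner common to all four members is the nitrone `CC(C)(C)[N+:5](=[CH2:8])[O-:7]`: N5 carries a tert-butyl group and the oxygen O7, and a double bond ties it to a bare methylene end, C8. The other partner is a terminal alkyne, shown here for the methoxymethyl member as `COC[C:4]#[CH:2]`. C2 carries just a hydrogen, and C4 carries the group that varies.

What changes from one member to the next? Just that group on C4, right beside a reacting atom. In the methoxymethyl member, `[CH:2]#[C:4]COC`, C4 holds a methylene carbon, and that carbon bears the oxygen of the group. The ethyl member, `[CH:2]#[C:4]CC`, also has a methylene carbon on C4, this time bearing a methyl group. In the ethoxy member, `[CH:2]#[C:4]OCC`, the atom on C4 is an oxygen, and the ethyl chain hangs from that oxygen. The cyclopropyl member, `[CH:2]#[C:4]C1CC1`, ties C4 to a carbon of a three-membered ring.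

You can sort them by the atom attached to C4: oxygen for the ethoxy member, carbon for the other three. Among those three, the methoxymethyl member alone has an oxygen anywhere in its group, and the cyclopropyl member alone has a ring.

What happens to these molecules? Here is the reaction as drawn for the methoxymethyl member: `CC(C)(C)[N+:5](=[CH2:8])[O-:7].COC[C:4]#[CH:2]>>COC[C:4]1=[CH:2][CH2:8][N:5](C(C)(C)C)[O:7]1`. In every member, C8-C2 and O7-C4 form. C8-N5 drops to a single bond. C2-C4 is drawn triple in the alkyne and double in the product. At the transition state the reacting atoms form a ring of five atoms.

The product, `COC[C:4]1=[CH:2][CH2:8][N:5](C(C)(C)C)[O:7]1`, is a five-membered ring of N5, O7, C4, C2 and C8, with the varied group still on C4. Now compare the ethoxy product, `CCO[C:4]1=[CH:2][CH2:8][N:5](C(C)(C)C)[O:7]1`. There C4 carries two oxygens, O7 and the oxygen of the ethoxy group. The cyclopropyl product, `CC(C)(C)[N:5]1[CH2:8][CH:2]=[C:4](C2CC2)[O:7]1`, and the ethyl product, `CC[C:4]1=[CH:2][CH2:8][N:5](C(C)(C)C)[O:7]1`, keep a carbon on C4 beside O7.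

What would a forecaster guess with the drawings alone? The forecaster reasoned that the group on C4 would set the order of the barriers by tuning that carbon. It thought that the nitrone oxygen would act as the nucleophilic end of the dipole and that the nitrone carbon would act as the electrophilic end. The forecaster reasoned that the ethoxy oxygen would push density toward C2 and leave C4 open to attack by O7. It expected that the electron-rich C2 would then meet C8, and it judged that both ends of the dipole would be matched. The forecaster judged that the ethoxy member should have the lowest barrier.

The forecaster thought that the cyclopropyl group would be a weaker donor through its bent bonds and should come second. It reasoned that the methoxymethyl oxygen would pull density from C4 inductively and would give that member a small edge over a plain alkyl group. The forecaster judged that the ethyl group would offer neither polarization nor conjugation and would sit highest.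

Now you need the ground rules for the energies. For what comes next, unless something else is named, an energy here is an electronic energy at ωB97M-V/def2-TZVP on geometries from B3LYP-D3(BJ)/def2-SVP in the gas phase and a barrier is counted from the separated molecules.

How high are the barriers? On the barriers themselves, the blind forecast that the barriers would rise in the order the ethoxy member, the cyclopropyl member, the methoxymethyl member and the ethyl member does not hold: in rising order of the barrier in electronic energy above the separated molecules at ωB97M-V/def2-TZVP//B3LYP-D3(BJ)/def2-SVP in the gas phase: the ethoxy member, 10.7 kcal/mol, and the methoxymethyl member, 10.8 kcal/mol, about the same; the cyclopropyl member, 12.8 kcal/mol, and the ethyl member, 12.8 kcal/mol, about the same. In the calculation, the four members span a range of 2.1 kcal/mol between the lowest and the highest value of the barrier in electronic energy above the separated molecules at ωB97M-V/def2-TZVP//B3LYP-D3(BJ)/def2-SVP in the gas phase in the series.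

Does any other quantity change from member to member along with the barrier? Take one at a time, and begin with the reaction energy. In rising order of the reaction energy in electronic energy between the separate, relaxed molecules of the two sides at ωB97M-V/def2-TZVP//B3LYP-D3(BJ)/def2-SVP in the gas phase: the ethoxy member, -59.3 kcal/mol; the methoxymethyl member, -51.4 kcal/mol, and the ethyl member, -51.2 kcal/mol, and the cyclopropyl member, -50.6 kcal/mol, about the same.

Now step to the transition state, where you need one more convention. Bond orders are Wiberg bond orders in the IAO basis and charges are IAO charges, at B3LYP-D3(BJ)/def2-SVP. How far has the reaction come at that point? The transition state is early in all four members.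

How long are the new bonds there? For the bond to oxygen, in rising order of the length of O7-C4 at the transition state: the ethyl member, 2.17 Å, and the methoxymethyl member, 2.17 Å, and the cyclopropyl member, 2.18 Å, about the same; the ethoxy member, 2.28 Å. And the bond between the two carbons? The optimised structures have C8-C2 measuring 2.13 Å at the transition state of the methoxymethyl member and C8-C2 measuring 2.14 Å at the transition state of the cyclopropyl member. Beside them stand C8-C2 measuring 2.15 Å at the transition state of the ethyl member and C8-C2 measuring 2.15 Å at the transition state of the ethoxy member.

What about the charges at that same point? Go around the ring of reacting atoms, one atom at a time. For the nitrone oxygen, in rising order of the charge on O7 at the transition state: the ethoxy member, -0.50 e; the ethyl member, -0.46 e, and the cyclopropyl member, -0.45 e, and the methoxymethyl member, -0.45 e, about the same. On the terminal alkyne carbon, in rising order of the charge on C2 at the transition state: the ethoxy member, -0.36 e; the cyclopropyl member, -0.29 e, and the ethyl member, -0.29 e, and the methoxymethyl member, -0.27 e, about the same. At the methylene end of the nitrone, the calculation has C8 with a charge of -0.18 e at the transition state of the methoxymethyl member and C8 with a charge of -0.19 e at the transition state of the ethyl member. Next to them come C8 with a charge of -0.19 e at the transition state of the cyclopropyl member and C8 with a charge of -0.17 e at the transition state of the ethoxy member.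

That leaves the atom bearing the varied group, the place where the members differ as drawn. There you find C4 with a charge of 0.01 e at the transition state of the methoxymethyl member and C4 with a charge of 0.03 e at the transition state of the ethyl member. Then come C4 with a charge of 0.03 e at the transition state of the cyclopropyl member and C4 with a charge of 0.19 e at the transition state of the ethoxy member.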